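We begin with what the forecaster could see and what it could not. It had the two structures, the bonds that change, the level and the medium. It had no number of the calculation. Let us put the step on the board as it stood in front of the forecaster: `c1(=O)n([C@@H]2C[C@@H](O)[C@@H](CO)O2)nc(c([nH]1)=O)/[CH:2]=[N:5]/c1ccc(cc1)F.C1[CH:3]=[C:10](CCC1)[N:9]1[C@@H](CCC1)C(=O)[OH:7]>>C1CC[C@@H:3](/[C:10](C1)=[N+:9]1\[C@H](C([O-:7])=O)CCC1)[C@H:2](c1nn(c(=O)[nH]c1=O)[C@H]1O[C@@H]([C@@H](C1)O)CO)[NH:5]c1ccc(F)cc1`.

In kind, the step is an addition of a proline enamine to an imine.

We read the drawing together. In the substrate, C2 is double-bonded to N5, and N5 carries the fluorophenyl group. In the cyclohexanone proline enamine, C10 is double-bonded to C3, N9 sits on C10, and the acid group on the proline ring carries H7 on O7. On the product side C2-C3 is a new bond, the former H7 sits on N5, O7 carries a negative charge, and N9 carries a positive one. So two bonds form, C2-C3 and N5-H7, and one breaks, H7-O7. In the drawing C10-C3 falls to a single bond, N9-C10 becomes a double bond, and C2-N5 becomes single.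

Now we retell the forecaster's thinking. The forecaster reasoned that C3 should attack C2 and that the acid should hand H7 to N5 in one organized transition state. It expected the ring on C2 to pull density from C2 and N9 to push density into C3. It expected charge separation to be costly in the gas phase. The forecaster thought the proton transfer would offset that cost. It argued that attraction between the iminium and the carboxylate would help too. It expected a price for tightening the ring-like array. The forecaster judged that these terms should yield one figure for the barrier.

For the proton, the forecaster reasoned that N5 should grow more basic as the carbon-carbon bond closes and should pull H7 toward itself. It thought the carboxylate would not yet be free at the transition state. It pictured H7 in a shared position slightly closer to O7 than to N5.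

Now we turn to the calculation. The neural network potential OrbMol v2 yielded both geometries and energies. From here on, energies are gas-phase electronic energy, counted from the two partners' complex.

How high is the step? The computation gives a 19.9 kcal/mol barrier. The blind forecast of 11.0 kcal/mol for the barrier turned out 8.9 kcal/mol too low. For the step as a whole we write down a reaction energy of -0.3 kcal/mol, from one end of the path to the other. Just one starting conformer and arrangement of the partners was followed.

Next we look at the transition state itself. Wiberg bond orders come from GFN2-xTB. The carbon-carbon bond in the making shows a bond order of 0.22 for C2-C3 at the saddle and a C2-C3 distance of 2.38 Å at the saddle point. For comparison, we note C2-C3 at 1.58 Å in the path's last minimum. Around that bond, the saddle point has a bond order of 1.46 for C10-C3 in the transition state, a bond order of 1.30 for N9-C10 and a bond order of 1.42 for C2-N5.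

That leaves the proton, and we take the nitrogen side of H7 next. Here the computed structure shows a bond order of 0.80 for N5-H7 and an N5-H7 distance of 1.05 Å in the transition state. The forecast of 1.36 Å for N5-H7 lay 0.31 Å too long. Beside that we can write an N5-H7 distance of 1.02 Å in the path's last minimum.

On the oxygen side, the acid group shows H7-O7 of length 0.99 Å at the start of the path. At the saddle point we read a bond order of 0.09 for H7-O7 at the transition state and an H7-O7 distance of 1.67 Å in the transition structure. The forecast of 1.18 Å for H7-O7 ended up 0.49 Å too short. The potential was trained to match ωB97M-V with def2-TZVPD. The energy of the saddle point was lowered by three tenths of a kcal/mol, a shift fitted to DFT on related steps. The electronic energies hold no zero-point energy, while a hydrogen moves in this step. Not drawn is a hydrogen bond at the end, from a hydroxyl hydrogen of the substrate to O7. Not drawn is a hydrogen bond at the start, from a hydroxyl hydrogen of the substrate to a carbonyl oxygen of the cyclohexanone proline enamine.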